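`CC(C)[C@H:7]1[O:3][C@H:2]1[CH3:4]`

Three atoms carry the whole change in connectivity at the saddle point: C7, C2 and C4 stand there in a ring of three reacting atoms. What has to be known about them? Start with the reactant, `CC(C)[C@H:7]1[O:3][C@H:2]1[CH3:4]`. C7 and C2 are the two carbons of an epoxide, bridged by O3; C7 bears an isopropyl group, and C2 bears the methyl carbon C4. In the product, `CC(C)[C@@H:7]([O+:3]=[CH-:2])[CH3:4]`, that methyl carbon sits on C7. So C7-C4 forms, C2-C4 breaks and C7-C2 breaks. O3 remains attached to both carbons, and the drawing now gives O3 a positive and C2 a negative formal charge. C2 keeps only its hydrogen and its link to O3.

The structures alone say nothing about the price. How high is the barrier for moving a methyl group while the epoxide carbon-carbon bond opens? How does the product end of the path compare in energy with the reactant end? And how much does each answer depend on the level at which it is taken? A number means nothing until its convention is fixed: barriers are counted from the minimum at the reactant end of the path; unless something else is named they are given in electronic energy, in the gas phase, at B3LYP-D3(BJ)/def2-SVP. The saddle point and the minima on both sides were optimised at that level, and every other level is a single point on those geometries.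

Barriers come before anything else. For the height of the climb, the calculation gives the following spread of values: the barrier in electronic energy above the minimum at the reactant end of the path in the gas phase, always with the saddle point and the minima on both sides as optimised at B3LYP-D3(BJ)/def2-SVP, comes to 106.2 kcal/mol at B3LYP-D3(BJ)/def2-SVP, 107.3 kcal/mol at B3LYP/def2-SVP, 103.5 kcal/mol at M06-2X/def2-TZVP and 103.3 kcal/mol at ωB97M-V/def2-TZVP.

Next, the two ends of the path. At the geometry's own level the calculation gives a 46.9 kcal/mol reaction energy in electronic energy between the minima at the two ends of the path at B3LYP-D3(BJ)/def2-SVP in the gas phase. Leaving the dispersion term out, it gives a 47.8 kcal/mol reaction energy in electronic energy between the minima at the two ends of the path at B3LYP/def2-SVP//B3LYP-D3(BJ)/def2-SVP in the gas phase. A third level yields a 49.2 kcal/mol reaction energy in electronic energy between the minima at the two ends of the path at M06-2X/def2-TZVP//B3LYP-D3(BJ)/def2-SVP in the gas phase. The fourth yields a 46.7 kcal/mol reaction energy in electronic energy between the minima at the two ends of the path at ωB97M-V/def2-TZVP//B3LYP-D3(BJ)/def2-SVP in the gas phase.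

What remains to be asked is how each barrier stands against the one at the geometry's own level. According to the calculation, set against B3LYP-D3(BJ)/def2-SVP, B3LYP/def2-SVP//B3LYP-D3(BJ)/def2-SVP raises the barrier, counted from the minimum at the reactant end of the path, by 1.1 kcal/mol, both in electronic energy in the gas phase. For the next level, set against B3LYP-D3(BJ)/def2-SVP, M06-2X/def2-TZVP//B3LYP-D3(BJ)/def2-SVP lowers the barrier, counted from the minimum at the reactant end of the path, by 2.8 kcal/mol, both in electronic energy in the gas phase. For the remaining level, set against B3LYP-D3(BJ)/def2-SVP, ωB97M-V/def2-TZVP//B3LYP-D3(BJ)/def2-SVP lowers the barrier, counted from the minimum at the reactant end of the path, by 2.9 kcal/mol, both in electronic energy in the gas phase.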